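`CCC[C:5]1=[C:9](C#N)[C@H:4]2O[C@@H:2]1[CH:8]=[CH:6]2>>CCC[C:5]#[C:9]C#N.o1[cH:4][cH:6][cH:8][cH:2]1`

`COc1ccccc1[C:5]1=[C:9](C#N)[C@H:4]2O[C@@H:2]1[CH:8]=[CH:6]2>>COc1ccccc1[C:5]#[C:9]C#N.o1[cH:4][cH:6][cH:8][cH:2]1`

As drawn, from left to right, either reaction is a retro-Diels-Alder loss of an alkyne from a 7-oxanorbornadiene to a furan.

The single change between the two structures is the group on C5: a straight chain of three carbons in the propyl member, and in the 2-methoxyphenyl member a benzene ring joined to C5 through one ring carbon, with a methoxy group on the ring carbon next to that one. Everything else in the two reactants is drawn alike. Each reactant is a bicycle, a six-membered carbon ring spanned by a one-atom oxygen bridge. The bridge links C2 and C4, the two bridgehead carbons. Between them run two paths of two carbons each: C5 and C9, joined by a double bond, and C8 and C6, joined by a second double bond. C9 carries a cyano group. In both members the C4-C9 and C2-C5 bonds break, and no new bond joins atoms that were apart. C5-C9, drawn double in the reactant, is drawn triple in the alkyne. C4-C6 rises to a double bond, as does C8-C2, and C6-C8 drops to a single bond. The varied group thus stands directly on a reacting atom, one end of the breaking C2-C5 bond. The oxygen bridge becomes the ring oxygen of the furan. The products are furan, the same for both members, and an alkyne that carries the cyano group at one end and the varied group at the other.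

Both members' barriers are counted from the reactant at its lowest located minimum; the numbers compared are electronic energies in the gas phase; no structure is optimised anew for either level: the geometries are those of B3LYP-D3(BJ)/def2-SVP; no lower barrier is named where the two lie within 1.0 kcal/mol.

The barriers at B3LYP-D3(BJ)/def2-SVP are 31.9 kcal/mol for the propyl member and 33.4 kcal/mol for the 2-methoxyphenyl member: the two lie 1.5 kcal/mol apart, and the propyl member has the lower barrier.

The propyl member comes to a barrier of 30.6 kcal/mol at B3LYP-D3(BJ)/def2-TZVP, the 2-methoxyphenyl member to one of 32.0 kcal/mol: the two lie 1.4 kcal/mol apart, and the propyl member has the lower barrier.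

With the change of level the propyl member's barrier moves by -1.3 kcal/mol and the 2-methoxyphenyl member's by -1.4 kcal/mol; the gap, the 2-methoxyphenyl member's barrier less the propyl member's, goes from +1.5 kcal/mol to +1.4 kcal/mol: a move of 0.1 kcal/mol.

Across 202 counted pairs of 157 reactions in this class, the median size of a barrier's move is 1.6 kcal/mol, that of a gap's move 0.2 kcal/mol; 0.4 kcal/mol or less holds for eight of ten gaps; of the 95 pairs whose gap is called at B3LYP-D3(BJ)/def2-SVP, the order is kept at B3LYP-D3(BJ)/def2-TZVP by 87, turned round by none and too close to call for 8; this pair is one of those counted.

When a further pair of the class is taken up, the gap at B3LYP-D3(BJ)/def2-SVP stands for the gap at B3LYP-D3(BJ)/def2-TZVP, give or take 0.4 kcal/mol in eight cases of ten; against a gap's 0.2 kcal/mol, a barrier's own median move is 1.6 kcal/mol: twice as much or more; these numbers leave aside how near either level comes to the truth.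

Here the gap moves by 0.1 kcal/mol and so lies within the 0.4 kcal/mol that eight of ten keep; the order of the two holds, with the propyl member the lower at B3LYP-D3(BJ)/def2-SVP as at B3LYP-D3(BJ)/def2-TZVP.

How often such an estimate holds was counted on some computed cases of the class; for further cases it may hold less often.

B3LYP-D3(BJ)/def2-TZVP puts the barriers too low: on the same geometries ωB97M-V/def2-TZVP gives 39.6 kcal/mol for the propyl member and 40.5 kcal/mol for the 2-methoxyphenyl member.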